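How high is the barrier of the step `c1ccc([N-:7][N+:3]#[CH:5])cc1.CC(C)[C:2]#[CH:8]>>CC(C)[c:2]1[cH:5][n:3][n:7](-c2ccccc2)[cH:8]1`, how long are the two forming bonds at its transition state, and where on the path does that transition state sit?

On seeing the structures the forecaster reasoned that the closing five-membered ring would make the step strongly exothermic. It concluded that the transition state should sit early on the path, with both forming bonds still long.

As drawn, from left to right, this step is a 1,3-dipolar cycloaddition of a nitrile imine to an alkyne. Partner A is `[CH:5]#[N+:3][N-:7]c1ccccc1`, which bears N3, C5 and N7, and partner B is `[CH:8]#[C:2]C(C)C`, which bears C2 and C8. In partner A, C5 and N7 are the two ends of a chain of three atoms, with N3 in the middle. N7 bears the phenyl group and a formal negative charge, N3 bears a formal positive charge, and C5 bears a single hydrogen. In partner B, C2 carries the isopropyl group and C8 carries only a hydrogen. Two bonds form, C5-C2 and N7-C8. The drawn product has a ring of five atoms.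

The forecaster judged C5 to be the more nucleophilic and more strongly interacting end of partner A. It reasoned that the phenyl group on N7 would dampen the reactivity of that nitrogen. It therefore expected C5-C2 to be the shorter of the two forming distances and N7-C8 to be the longer. It also reasoned that the isopropyl group on C2 would add some cost to forming the bond at that carbon. For the barrier, the forecaster expected the unactivated alkyne and the phenyl conjugation to push the height up from the very low values of the bare partners.

Now to the calculation. The optimised saddle point has a single imaginary frequency of 361i cm-1. Its geometry shows C5-C2 measuring 2.29 Å at the transition state. The forecast of 2.25 Å for C5-C2 came out 0.04 Å too short, which counts as a hit. For the other forming bond, the structure has N7-C8 measuring 2.49 Å. The forecast of 2.45 Å for N7-C8 came out 0.04 Å too short, which counts as a hit. The ring of the product has C5-C2 measuring 1.43 Å at the product end of the path and N7-C8 measuring 1.37 Å.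

Lengths alone leave the electronic side of the saddle point open. Charges are IAO charges and bond orders are Wiberg bond orders in the IAO basis, at B3LYP-D3(BJ)/def2-SVP. The new contacts carry a bond order of 0.24 for C5-C2 at the transition state and a bond order of 0.17 for N7-C8. The bonds already present in the partners show a bond order of 1.43 for N3-N7, a bond order of 2.12 for C5-N3 and a bond order of 2.64 for C2-C8.

How far have the forming bonds come? C5-C2 has made 18% of its change in bond order, and N7-C8 has made 14% of its change in bond order. The two forming bonds have made 16% of their change in bond order on average. On the position of the transition state along the path, the blind forecast that the transition state would be early holds: this is an early transition state. At the transition state, C5-C2 and N7-C8 are about equally far along. Along the path the bonds change in one stage, with a synchronicity of 0.86 at the transition state. The motion across the saddle point divides differently: C5-C2 makes up 83% of the stretching of the two forming bonds in the imaginary mode, and N7-C8 makes up 17% of the stretching of the two forming bonds in the imaginary mode.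

On the frontier orbitals of the two partners, the gap from the HOMO of partner B to the LUMO of partner A at B3LYP-D3(BJ)/def2-SVP, 5.8 eV, is smaller than the gap from the HOMO of partner A to the LUMO of partner B at B3LYP-D3(BJ)/def2-SVP, 6.9 eV.

The energies remain. Unless something else is named, barriers are counted from the separated molecules and given in electronic energy, in the gas phase, at ωB97M-V/def2-TZVP//B3LYP-D3(BJ)/def2-SVP. Between the two sides of the step the calculation places a -108.5 kcal/mol reaction energy at ωB97M-V/def2-TZVP//B3LYP-D3(BJ)/def2-SVP in the gas phase, in electronic energy, between the separate, relaxed molecules of the two sides. The climb to the saddle point can be split into what each partner pays and what their contact returns. The 10.3 kcal/mol of electronic energy to distort partner A, the 5.4 kcal/mol of electronic energy to distort partner B and the electronic interaction energy of -9.6 kcal/mol between them add up to the barrier of 6.1 kcal/mol in electronic energy above the separated molecules at B3LYP-D3(BJ)/def2-SVP in the gas phase. The figure for the climb under the stated convention is a 9.6 kcal/mol barrier at ωB97M-V/def2-TZVP//B3LYP-D3(BJ)/def2-SVP in the gas phase, in electronic energy, above the separated molecules. The blind forecast of 13.5 kcal/mol for the barrier in electronic energy above the separated molecules at ωB97M-V/def2-TZVP//B3LYP-D3(BJ)/def2-SVP in the gas phase came out 3.9 kcal/mol too high.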